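Exam question: for the step below, which bonds change, how far have they changed at the transition state, and how large is the barrier?

In the reaction as drawn, `c1cc2c3n(CCCCn4c3c1c([CH:5]=[O:4])c4)c1ccccc12.Cc1c(N2[C:2]N3C(=N2)CCC3)c(cc(c1)C)C.CO>>c12n3CCCCn4c5ccccc5c(c24)ccc1c(c3)[C@@H:5]([c:2]1[n+](-c2c(cc(cc2C)C)C)nc2CCCn21)[O-:4].CO`, the aldehyde carbon C5 of the substrate carries O4 through a double bond, bears one hydrogen, and is attached to a carbon of a five-membered ring that also holds a nitrogen. C2 of the mesityltriazolylidene is a divalent carbon between two nitrogens of a five-membered ring. One of these nitrogens carries the mesityl group, and the other belongs to a second five-membered ring fused to the first. The methanol stands on both sides as drawn.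

One bond has to form, C5-C2, and O4-C5 falls to a single bond. In the product O4 bears a negative charge, and the nitrogen carrying the mesityl group bears a positive charge.

The change drawn is an addition of an N-heterocyclic carbene to an aldehyde, with methanol beside the oxygen.

The forecaster judged the aldehyde a poor electrophile. The forecaster reasoned that the ring nitrogen would donate into the carbonyl group and that addition would destroy this conjugation. It judged the carbene a fairly strong nucleophile. The forecaster argued that a methanol beside the carbonyl oxygen should lower the barrier in the gas phase. It judged the barrier from these points. The forecaster reasoned that bonds forming to carbene centres would remain long at the saddle point. It guessed the C5-C2 distance from this.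

Now the geometry. The optimised transition state has C5-C2 of length 2.03 Å at the saddle, set against C5-C2 measuring 1.55 Å at the path's product end. The blind forecast of 2.05 Å for C5-C2 in the transition structure ended up 0.02 Å too long.

Next, the bond orders. Bond orders are of Wiberg's kind, by GFN2-xTB. The saddle point carries a C5-C2 bond order of 0.39 in the transition state and an O4-C5 bond order of 1.51.

What remains is the energy. The origin of the coordinates and energies is the neural network potential OrbMol v2. The potential aims to copy ωB97M-V with def2-TZVPD. The electronic energies were corrected by a small network taught on similar steps at the potential's target DFT level. Gas-phase free energy (298 K, 1 atm, Grimme's treatment of low modes) is meant, counted from the starting minimum; in that minimum the molecules form one complex. The height of this step comes out as a barrier of 7.1 kcal/mol. The blind guess of 15.0 kcal/mol for the barrier came out 7.9 kcal/mol too high. For the whole step the calculation returns a reaction energy that comes to 1.1 kcal/mol from start to end of the path, where the products lie together as one complex. The start is one located arrangement of the partners, in one conformer, which need not be the lowest. A hydrogen bond that is not drawn joins a hydroxyl hydrogen of the methanol to O4 at all three points. Thermal terms stem from the uncorrected potential.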